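`C[Si](C)(C)[C:5]#[N+:7][O-:3].C[C:2]#[C:4]Br>>C[Si](C)(C)[c:5]1[n:7][o:3][c:2](C)[c:4]1Br`

`Clc1cccc([C:5]#[N+:7][O-:3])c1.C[C:2]#[C:4]Br>>C[c:2]1[o:3][n:7][c:5](-c2cccc(Cl)c2)[c:4]1Br`

Read from left to right, both reactions drawn here are of one class: each is a 1,3-dipolar cycloaddition of a nitrile oxide to an alkyne.

Both reactions use the same alkyne and build the same ring skeleton. In the alkyne, C2 and C4 are joined by the triple bond; C2 carries a methyl group and C4 carries bromine. The other partner is a nitrile oxide in each reaction: C5 is triply bonded to N7, which bears the formal plus charge, and N7 is singly bonded to O3, which bears the formal minus charge. Two new bonds form in both reactions: C5-C4 and O3-C2. No bond is drawn as breaking outright; C5-N7 and C4-C2 each stop being triple bonds once they sit in the ring.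

The one change is the group on C5. In the trimethylsilyl member, C5 carries a silicon atom with three methyl groups. In the 3-chlorophenyl member, C5 carries a benzene ring, with the chlorine meta to the point of attachment. Each group therefore stands directly on a reacting atom, one that takes on a new bond, while the chlorine sits further off.

The products are isoxazoles, five-membered rings of C5, N7, O3, C2 and C4. Each has methyl on C2, bromine on C4 and the varied group on C5.

No lower barrier is named where the two lie within 1.0 kcal/mol; all barriers here are electronic energies from one level, B3LYP-D3(BJ)/def2-SVP; both media use one set of geometries, optimised in the gas phase; the two barriers have the same kind of zero: the separated molecules.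

In the gas phase the barrier is 15.4 kcal/mol for the trimethylsilyl member and 11.6 kcal/mol for the 3-chlorophenyl member; the 3-chlorophenyl member's is the lower by 3.8 kcal/mol.

In a conductor-like polarizable continuum model of toluene one finds a barrier of 16.5 kcal/mol for the trimethylsilyl member and of 12.7 kcal/mol for the 3-chlorophenyl member; between the two lies a gap of 3.8 kcal/mol, the 3-chlorophenyl member being the lower.

Between the gas phase and the conductor-like model of toluene the two barriers move by +1.1 kcal/mol (the trimethylsilyl member) and +1.1 kcal/mol (the 3-chlorophenyl member); the gap, the 3-chlorophenyl member's barrier less the trimethylsilyl member's, stays at -3.8 kcal/mol: unchanged to the tenth.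

Across 244 counted pairs of 171 reactions in this class, the same change of medium moves a barrier by 1.1 kcal/mol in the median and a pair's gap by 0.2 kcal/mol, sizes without sign; eight of ten gaps move by 0.5 kcal/mol or less; of the 130 pairs with a called gap in the gas phase the order is the same in the conductor-like model of toluene for 116, the other way round for none and too close to call for 14; the class's count takes in this pair too.

If a further pair of this class is in question, what the gap is in the gas phase serves as the estimate in the conductor-like model of toluene, and eight of ten stay within 0.5 kcal/mol of that; a barrier by itself moves by 1.1 kcal/mol in the median, at least twice as far as a gap (0.2 kcal/mol); these numbers are on the change of medium alone, not on how true the continuum model is.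

With 0.0 kcal/mol, the move of this pair's gap lies within the allowance of 0.5 kcal/mol; the 3-chlorophenyl member has the lower barrier in the gas phase and in the conductor-like model of toluene alike: the order holds.

How often such an estimate holds was counted on some computed cases of the class; for further cases it may hold less often.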